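`C/[N+:2]([CH2-:9])=[CH:5]\C#N.CC(C)(C)[CH:6]=[CH2:1]`

Let us start with what is on the board. One molecule, the same in both reactions, is `[CH2-:9]/[N+:2](C)=[CH:5]/C#N`: N2 carries a methyl group, the methylene end C9 and a double bond to C5, and C5 carries the cyano group. The other molecule is an alkene with a methylene end C1 and an inner carbon C6, `[CH2:1]=[CH:6]C(C)(C)C` in one reaction and `[CH2:1]=[CH:6]C(=O)N(C)C` in the other. The one change is the group on C6: tert-butyl in one member, dimethylcarbamoyl in the other. Two bonds form, C5-C1 and C9-C6, and C1-C6 and N2-C5 each drop to a single bond. The varied group stands directly on C6, an atom that gains a bond.

What should that change do to the barrier? The forecaster reasoned that the conjugated amide carbonyl would lower the alkene's unoccupied orbital and polarise the alkene to suit C9 and C5. The forecaster expected the tert-butyl alkene to lack any such acceptor and to face a much wider orbital gap. It also expected the tert-butyl group on C6 to impose a penalty on the approach that the amide would avoid. The forecaster thought the electronic effect would weigh more than that penalty. The forecaster concluded that the dimethylcarbamoyl member would have the lower barrier, and it guessed a size for the gap.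

Energies are given in electronic energy at ωB97M-V/def2-TZVP//B3LYP-D3(BJ)/def2-SVP in the gas phase, unless something else is named, and a barrier is counted from the separated molecules. On the direction of the effect: the blind forecast that the dimethylcarbamoyl member would have the lower barrier holds: the barrier in electronic energy above the separated molecules at ωB97M-V/def2-TZVP//B3LYP-D3(BJ)/def2-SVP in the gas phase for the dimethylcarbamoyl member, -5.5 kcal/mol, is lower than that for the tert-butyl member, 5.6 kcal/mol. The blind forecast of 7.0 kcal/mol for the gap by which the dimethylcarbamoyl member would lie below the other, both barriers taken in electronic energy above the separated molecules at ωB97M-V/def2-TZVP//B3LYP-D3(BJ)/def2-SVP in the gas phase, came out 4.1 kcal/mol too small. In the calculation, going from the tert-butyl member to the dimethylcarbamoyl member, the barrier in electronic energy above the separated molecules at ωB97M-V/def2-TZVP//B3LYP-D3(BJ)/def2-SVP in the gas phase of the dimethylcarbamoyl member lies 11.1 kcal/mol below that of the tert-butyl member. Beside that stands a second pair of barriers: the barrier in electronic energy above the separated molecules at B3LYP-D3(BJ)/def2-SVP in the gas phase for the dimethylcarbamoyl member, -8.9 kcal/mol, is lower than that for the tert-butyl member, 2.3 kcal/mol.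

Now we look at the two transition states, one bond at a time, beginning at the atom that carries the group. The tert-butyl member has an endo transition state, and the dimethylcarbamoyl member has an endo one, with the amide carbonyl s-cis to the C1-C6 double bond. At C6, C9-C6 at the transition state of the tert-butyl member, 2.39 Å, is shorter than that bond at the transition state of the dimethylcarbamoyl member, 2.50 Å. At C1, the other end of the alkene, C5-C1 at the transition state of the dimethylcarbamoyl member, 2.30 Å, is shorter than that bond at the transition state of the tert-butyl member, 2.40 Å.

Within each member we can set the two bonds side by side. C5-C1 at the transition state of the tert-butyl member, 2.40 Å, and C9-C6, 2.39 Å, are about the same, and C9-C6 and C5-C1 are about equally far along at the transition state of the tert-butyl member. C5-C1 at the transition state of the dimethylcarbamoyl member, 2.30 Å, is shorter than C9-C6, 2.50 Å.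

How far have the forming bonds come, and where on the path does each saddle point lie? By bond order is meant the Wiberg bond order in the IAO basis, at B3LYP-D3(BJ)/def2-SVP. The mean share of their change in bond order that the two forming bonds have made at the transition state of the tert-butyl member, 29%, is larger than that at the transition state of the dimethylcarbamoyl member, 23%, and the transition state is early in both members. How evenly do the two bonds change? The synchronicity at the transition state of the tert-butyl member, 0.96, is larger than that at the transition state of the dimethylcarbamoyl member, 0.84.

Where does each step end? The tert-butyl member ends in `CN1C[C@@H](C(C)(C)C)C[C@H]1C#N` and the dimethylcarbamoyl member in `CN(C)C(=O)[C@@H]1C[C@H](C#N)N(C)C1`. The reaction energy in electronic energy between the separate, relaxed molecules of the two sides at ωB97M-V/def2-TZVP//B3LYP-D3(BJ)/def2-SVP in the gas phase for the tert-butyl member, -65.5 kcal/mol, and that for the dimethylcarbamoyl member, -65.0 kcal/mol, are about the same.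

Does the C9-C6 distance at the transition state go along with the barrier in this pair?

In this pair the lower barrier in electronic energy above the separated molecules at ωB97M-V/def2-TZVP//B3LYP-D3(BJ)/def2-SVP in the gas phase goes with the longer C9-C6 distance at the transition state.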